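Two methyl groups and an ester group decorate the three-nitrogen chain of `COC(=O)[N-:9]/[N+:7](C)=[N:4]/C`: the ester group sits on the formally anionic N9, one methyl group on the formally cationic N7 and the other on N4. In `c1cc([C:2]#[CH:3])co1` a furan ring sits on C2, and C3 is the terminal carbon, bearing hydrogen. The whole step is drawn as `COC(=O)[N-:9]/[N+:7](C)=[N:4]/C.c1cc([C:2]#[CH:3])co1>>COC(=O)[N:9]1[N:7](C)[N:4](C)[CH:3]=[C:2]1c1ccoc1`. The step drawn here, read from left to right, is a 1,3-dipolar cycloaddition of an azimine to an alkyne. Two bonds form, N4-C3 and N9-C2, and N9, N7, N4, C3 and C2 close into a ring of five atoms. N4-N7, drawn double in the reactant, drops to a single bond, and C3-C2, drawn triple, is double in the product.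

How high is the barrier to this change? From which point is it counted, and what does the number become at another level of theory? What follows is electronic energy at ωB97M-V/def2-TZVP on geometries from B3LYP-D3(BJ)/def2-SVP in the gas phase wherever nothing else is named, with each barrier counted from the separated molecules. For the saddle point of this step the calculation finds a barrier in electronic energy above the separated molecules at ωB97M-V/def2-TZVP//B3LYP-D3(BJ)/def2-SVP in the gas phase that comes to 11.1 kcal/mol.

The two partners also form a complex, and this minimum offers a second starting point for the count. The same saddle point then stands at a barrier in electronic energy above the complex of the two partners at ωB97M-V/def2-TZVP//B3LYP-D3(BJ)/def2-SVP in the gas phase that comes to 18.4 kcal/mol. Counted from the complex of the two partners the barrier in electronic energy at B3LYP-D3(BJ)/def2-SVP in the gas phase is 9.7 kcal/mol higher than counted from the separated molecules. One caution: in a basis of this size each partner borrows the other's basis functions once the two are close, which lowers the complex and the transition state by a few kcal/mol against the separated molecules (basis-set superposition).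

The next question concerns the level of theory, with the geometries held fixed. On the geometries optimised at B3LYP-D3(BJ)/def2-SVP, the saddle point's and those of the minima on both sides, the barrier in electronic energy above the separated molecules in the gas phase comes to 5.3 kcal/mol at B3LYP-D3(BJ)/def2-SVP, 7.5 kcal/mol at M06-2X/6-31G(d), 8.6 kcal/mol at ωB97X-D/def2-SVP, 13.9 kcal/mol at ωB97X-D/def2-TZVP and 11.1 kcal/mol at ωB97M-V/def2-TZVP. Each of these levels can also be set against the level of the geometries themselves. To begin with, in electronic energy in the gas phase, the change from B3LYP-D3(BJ)/def2-SVP to M06-2X/6-31G(d)//B3LYP-D3(BJ)/def2-SVP raises the barrier, counted from the separated molecules, by 2.2 kcal/mol. Next, in electronic energy in the gas phase, the change from B3LYP-D3(BJ)/def2-SVP to ωB97X-D/def2-SVP//B3LYP-D3(BJ)/def2-SVP raises the barrier, counted from the separated molecules, by 3.3 kcal/mol. Finally, in electronic energy in the gas phase, the change from B3LYP-D3(BJ)/def2-SVP to ωB97X-D/def2-TZVP//B3LYP-D3(BJ)/def2-SVP raises the barrier, counted from the separated molecules, by 8.6 kcal/mol.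

Where does the step lead once the ring has closed? The path shows a -46.6 kcal/mol reaction energy in electronic energy between the minima at the two ends of the path at B3LYP-D3(BJ)/def2-SVP in the gas phase. The step ends with a -47.0 kcal/mol reaction energy in electronic energy between the minima at the two ends of the path at ωB97M-V/def2-TZVP//B3LYP-D3(BJ)/def2-SVP in the gas phase.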